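`C[C@:6](OC(F)(F)F)([CH2:7][CH:8]=[CH2:1])[CH:9]=[CH2:2]>>C/[C:6](OC(F)(F)F)=[CH:9]\[CH2:2][CH2:1][CH:8]=[CH2:7]`

`C[C@:6](C(F)(F)C(F)(F)F)([CH2:7][CH:8]=[CH2:1])[CH:9]=[CH2:2]>>C/[C:6](C(F)(F)C(F)(F)F)=[CH:9]\[CH2:2][CH2:1][CH:8]=[CH2:7]`

The two reactions shown share their class: either one, taken from left to right as drawn, is a Cope rearrangement.

The trifluoromethoxy member and the pentafluoroethyl member share six labelled carbons, and in each of them C6 bears a methyl group on both sides of the arrow. On the left-hand side, C6 is a saturated carbon joined to C7 and C9. C7 is joined to C8, which is doubly bonded to the terminal C1, and C9 is doubly bonded to the terminal C2. The chain therefore reads C1, C8, C7, C6, C9, C2, with a double bond at each end. On the right-hand side it reads C7, C8, C1, C2, C9, C6, again with a double bond at each end. For both members, C1-C2 is a new single bond and C7-C6 is lost. C8-C7 and C6-C9 each rise to a double bond, while C1-C8 and C9-C2 each drop to a single bond. The one group changed is the one on C6: the trifluoromethoxy member has it bound through oxygen, the pentafluoroethyl member through a carbon bearing two fluorines. On both sides this group sits directly on C6, an atom whose bonds change: on the left-hand side C6 is the carbon bonded to C7, on the right-hand side one end of the double bond to C9.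

The four numbers rest on the structures optimised in the gas phase; two reaction energies within 1.0 kcal/mol of each other are too close to call; otherwise the more negative one is named as the lower; one definition serves both members: right-hand side less left-hand side, taken between the reactant and the product, each at its lowest located minimum; the reaction energies compared are electronic ones, from the single level B3LYP-D3(BJ)/def2-SVP.

The trifluoromethoxy member has a reaction energy of -3.4 kcal/mol in the gas phase, the pentafluoroethyl member one of -4.6 kcal/mol; the two differ by 1.2 kcal/mol, with the pentafluoroethyl member the lower.

In a conductor-like polarizable continuum model of toluene the trifluoromethoxy member shows a reaction energy of -3.1 kcal/mol, the pentafluoroethyl member one of -4.6 kcal/mol, so that the pentafluoroethyl member lies 1.5 kcal/mol lower.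

On paper, the pentafluoroethyl member's reaction forwards and the trifluoromethoxy member's backwards add up to an exchange, whose energy is the pentafluoroethyl member's reaction energy less the trifluoromethoxy member's.

Putting the conductor-like model of toluene in place of the gas phase shifts the trifluoromethoxy member's reaction energy by +0.3 kcal/mol and the pentafluoroethyl member's by 0.0 kcal/mol; the difference reads -1.2 kcal/mol in the gas phase and -1.5 kcal/mol in the conductor-like model of toluene and so changes by 0.3 kcal/mol.

Within the class (218 counted pairs from 172 reactions), a pair's difference changes by a median of 0.2 kcal/mol, against 0.1 kcal/mol for a reaction energy alone, both as sizes; in eight pairs out of ten the change is 0.4 kcal/mol or less; ranking is possible in the gas phase for 157 pairs: in the conductor-like model of toluene the ranking comes out the same in 153, opposite in none, too close to call in 4; this pair is part of that count.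

For a pair of the class that was not counted, take the difference in the conductor-like model of toluene to be its value in the gas phase: within 0.4 kcal/mol of that value eight times out of ten; the lower member stays the lower in 153 of 157 pairs that can be ranked; in this class one reaction energy alone shifts no more than a difference changes: 0.1 kcal/mol against 0.2 kcal/mol in the median; agreement between the two settings is counted; the accuracy of the continuum model is a separate matter.

This pair's own difference changes by 0.3 kcal/mol between the two settings, within the rule's 0.4 kcal/mol; and the pentafluoroethyl member keeps the lower reaction energy from the gas phase to the conductor-like model of toluene.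

How often such an estimate holds was counted on some computed cases of the class; for further cases it may hold less often.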